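Trust nothing that cannot be checked against the atoms. At the reactant end of the path there are two molecules, `C/[CH:4]=[N+:2](/C)[O-:9]` and `C/[CH:1]=[CH:8]/C(F)(F)F`, and the reaction as drawn runs `C/[CH:4]=[N+:2](/C)[O-:9].C/[CH:1]=[CH:8]/C(F)(F)F>>C[C@@H:4]1[N:2](C)[O:9][C@@H:1](C)[C@@H:8]1C(F)(F)F`. The step drawn here, read from left to right, is a 1,3-dipolar cycloaddition of a nitrone to an alkene. In the nitrone, a double bond joins C4 to N2, N2 carries a formal positive charge and O9 a formal negative charge. C4 bears a methyl group, and N2 bears another. In the alkene, a double bond joins C1 to C8; C1 bears a methyl group and C8 the trifluoromethyl group.

Now the product as drawn. C4 is bonded to C8, O9 is bonded to C1, and a ring of five atoms closes: C4, N2, O9, C1 and C8. Two bonds form, C4-C8 and O9-C1. C4-N2 drops to a single bond, and C8-C1 drops to a single bond. The bond between N2 and O9 is drawn single on both sides.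

From here on the drawing needs numbers beside it. Here the level is B3LYP-D3(BJ)/def2-SVP in the gas phase, energies are told in electronic energy and a barrier is measured from the complex of the two partners, save where something else is named. Charges are IAO charges and bond orders are Wiberg bond orders in the IAO basis. Look at C4 and C8, then at O9 and C1. How far apart do those pairs stand, and what bond order lies between them? The point at 26% of the stretch of the path in which the bonds change has an electronic energy at B3LYP-D3(BJ)/def2-SVP in the gas phase of 13.6 kcal/mol above the complex of the two partners, with 2.60 Å for C4-C8 (bond order 0.11), 2.30 Å for O9-C1 (0.15).

Where on this stretch does the transition state lie? The transition state lies at 52% of the stretch of the path in which the bonds change. Is that per cent the same thing as the progress of the bonds? Judged by how far the bond changes have come at the transition state, 39% on average (under 40% early, over 60% late), the transition state is early; the per cent of the stretch says where it lies on the way, which is another measure. At the transition state the reacting atoms form a ring of five atoms, and its shape is endo, with the methyl group on the alkene as the reference group. How high does the transition state stand? The calculation gives a barrier that comes to 18.9 kcal/mol in electronic energy above the complex of the two partners at B3LYP-D3(BJ)/def2-SVP in the gas phase. Right beside it stands a barrier that comes to 22.4 kcal/mol in electronic energy above the complex of the two partners at ωB97M-V/def2-TZVP//B3LYP-D3(BJ)/def2-SVP in the gas phase.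

Now O9-C1 against C4-C8: do they change one after the other, or together? Along the path O9-C1 and C4-C8 change together. How do the two stand at the transition state? O9-C1 and C4-C8 are about equally far along at the transition state. And bond by bond, where does each reach the middle of its change? O9-C1 has made half of its change by 58% of the stretch of the path in which the bonds change, and C4-C8 has made half of its change by 61% of that stretch. The path has a single stage.

One more check on the same atoms. What separates C4 from C8, and O9 from C1, near the close of the stretch? The point at 98% of the stretch of the path in which the bonds change has an electronic energy at B3LYP-D3(BJ)/def2-SVP in the gas phase of 9.4 kcal/mol below the complex of the two partners, with 1.70 Å for C4-C8 (bond order 0.89), 1.53 Å for O9-C1 (0.87). The point at 98% of that stretch is not the path's end: its energy stands 9.8 kcal/mol above the minimum at the product end of the path. The step carries a -19.2 kcal/mol reaction energy in electronic energy between the minima at the two ends of the path at B3LYP-D3(BJ)/def2-SVP in the gas phase.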